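In `O[CH:1]=[CH2:8]` a hydroxyl group sits on the alkene carbon C1, whose double-bond partner C8 is a terminal methylene carrying no substituent. In `C=[CH:5][NH:3]C` the alkene carbon C5 carries a nitrogen, N3, which bears one hydrogen and a methyl group, and the other end of that double bond is an unlabelled terminal methylene. The reaction as drawn is `O[CH:1]=[CH2:8].C=[CH:5][NH:3]C>>C=[CH:5][CH2:8][C@H:1](O)[NH:3]C`. A class here gathers steps in which the same bonds change; in this step a carbon-carbon bond forms, a carbon-nitrogen bond forms, a carbon-nitrogen bond breaks and a carbon-carbon double bond becomes a single bond; its fellow members are steps that start from two molecules, from a public data set, recomputed here. For the class it counts which bonds change and which of them share an atom, nothing else in the molecules; no member has more than 10 non-hydrogen atoms. The nitrogen changes carbon in this step: N3-C5 breaks and N3-C1 forms. C5 takes up C8 in place of the nitrogen, as C5-C8 forms. C1-C8 drops to a single bond, and C1 and C8 stay joined. At the saddle point the reacting atoms C1, C8, C5 and N3 form a ring of four atoms. Of the two carbon-carbon double bonds drawn in the reactants, the product holds one, the one at C5. In the product, C1 is a stereocentre bearing the hydroxyl group, one hydrogen, N3 and C8, while C8 is a methylene linking C1 to C5. On geometries from B3LYP-D3(BJ)/def2-SVP throughout: electronic energies in the gas phase, with barriers from the separated molecules. This step's barrier is 58.5 kcal/mol at M06-2X/def2-TZVP and 58.9 kcal/mol at ωB97M-V/def2-TZVP: it moves by +0.4 kcal/mol. Over 217 steps of the class, computed alike, that change has a median of -0.9 kcal/mol; its middle eight tenths run from -2.0 kcal/mol to +0.2 kcal/mol: this step lies over the upper end of that span. A median move of -0.9 kcal/mol is less than the scatter around it: the allowance counts for more than the median; for a next step computed alike expect the barrier at ωB97M-V/def2-TZVP within 1.1 kcal/mol of its barrier at M06-2X/def2-TZVP plus the class's median: the sum lay that near in eight of ten or more of the steps counted. With nothing added this step's barriers at M06-2X/def2-TZVP and at ωB97M-V/def2-TZVP lie 0.4 kcal/mol apart; the sum with the median, 57.6 kcal/mol, is 1.3 kcal/mol off, outside the allowance; here the barrier at M06-2X/def2-TZVP taken as it is lies nearer than the sum. This step is itself among the 217 steps counted.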